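Start with the drawing, as with any reaction you plan to run: `C[BH-:4](C)[O+:7]=[C:6](C1CC1)C1CC1>>C[B:4](C)[O:7][CH:6](C1CC1)C1CC1`. B4 carries two methyl groups and H4, and it is bonded to O7. B4 bears the negative formal charge and O7 the positive one. C6, the other neighbour of O7, carries two cyclopropyl groups, each a three-membered carbon ring. Comparing the two sides, H4-C6 forms, B4-H4 breaks, and C6-O7 drops to a single bond. The step drawn here, read from left to right, is a hydride shift from boron to carbon in the Lewis adduct of a borane and a carbonyl compound.

What does it cost H4 to make this move, what is the reaction energy, and how far do those two numbers differ from one level of theory to the next? The saddle point and the minima on both sides were optimised at B3LYP-D3(BJ)/def2-SVP, and every other level here is a single point on those geometries. Before any numbers, the convention: unless something else is named, an energy here is an electronic energy at B3LYP-D3(BJ)/def2-SVP in the gas phase, and a barrier is counted from the reactant at its lowest located minimum.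

For the shift of H4 onto C6, the calculation has a 15.6 kcal/mol barrier in electronic energy above the reactant at its lowest located minimum at B3LYP-D3(BJ)/def2-SVP in the gas phase. The step as drawn comes with a reaction energy of -34.1 kcal/mol in electronic energy between the separate, relaxed molecules of the two sides at B3LYP-D3(BJ)/def2-SVP in the gas phase.

Now the other levels, taken by name, beginning with the one whose name stands closest to that of the geometry. Here the barrier is computed as a 17.8 kcal/mol barrier in electronic energy above the reactant at its lowest located minimum at B3LYP/6-31G(d)//B3LYP-D3(BJ)/def2-SVP in the gas phase. The same level puts the step at a reaction energy of -32.5 kcal/mol in electronic energy between the separate, relaxed molecules of the two sides at B3LYP/6-31G(d)//B3LYP-D3(BJ)/def2-SVP in the gas phase. Going from B3LYP-D3(BJ)/def2-SVP to B3LYP/6-31G(d)//B3LYP-D3(BJ)/def2-SVP, in electronic energy in the gas phase, raises the barrier, counted from the reactant at its lowest located minimum, by 2.2 kcal/mol.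

Two of the levels share a name and differ in basis set, which makes them a natural pair. The first of the pair brings a 13.6 kcal/mol barrier in electronic energy above the reactant at its lowest located minimum at PBE0-D3(BJ)/def2-SVP//B3LYP-D3(BJ)/def2-SVP in the gas phase, along with a reaction energy of -35.3 kcal/mol in electronic energy between the separate, relaxed molecules of the two sides at PBE0-D3(BJ)/def2-SVP//B3LYP-D3(BJ)/def2-SVP in the gas phase. Going from B3LYP-D3(BJ)/def2-SVP to PBE0-D3(BJ)/def2-SVP//B3LYP-D3(BJ)/def2-SVP, in electronic energy in the gas phase, lowers the barrier, counted from the reactant at its lowest located minimum, by 2.0 kcal/mol. The second of the pair brings a 13.5 kcal/mol barrier in electronic energy above the reactant at its lowest located minimum at PBE0-D3(BJ)/def2-TZVP//B3LYP-D3(BJ)/def2-SVP in the gas phase, along with a reaction energy of -33.9 kcal/mol in electronic energy between the separate, relaxed molecules of the two sides at PBE0-D3(BJ)/def2-TZVP//B3LYP-D3(BJ)/def2-SVP in the gas phase. Going from B3LYP-D3(BJ)/def2-SVP to PBE0-D3(BJ)/def2-TZVP//B3LYP-D3(BJ)/def2-SVP, in electronic energy in the gas phase, lowers the barrier, counted from the reactant at its lowest located minimum, by 2.1 kcal/mol.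

Two names remain. One of them yields a 14.0 kcal/mol barrier in electronic energy above the reactant at its lowest located minimum at M06-2X/def2-TZVP//B3LYP-D3(BJ)/def2-SVP in the gas phase, and for the step a reaction energy of -36.2 kcal/mol in electronic energy between the separate, relaxed molecules of the two sides at M06-2X/def2-TZVP//B3LYP-D3(BJ)/def2-SVP in the gas phase. Going from B3LYP-D3(BJ)/def2-SVP to M06-2X/def2-TZVP//B3LYP-D3(BJ)/def2-SVP, in electronic energy in the gas phase, lowers the barrier, counted from the reactant at its lowest located minimum, by 1.6 kcal/mol. The other yields a 14.9 kcal/mol barrier in electronic energy above the reactant at its lowest located minimum at ωB97X-D/6-311+G(d,p)//B3LYP-D3(BJ)/def2-SVP in the gas phase, and for the step a reaction energy of -35.1 kcal/mol in electronic energy between the separate, relaxed molecules of the two sides at ωB97X-D/6-311+G(d,p)//B3LYP-D3(BJ)/def2-SVP in the gas phase. Going from B3LYP-D3(BJ)/def2-SVP to ωB97X-D/6-311+G(d,p)//B3LYP-D3(BJ)/def2-SVP, in electronic energy in the gas phase, moves the barrier, counted from the reactant at its lowest located minimum, by 0.7 kcal/mol, which counts as about the same.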